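Let us put both reactions on the board, the 3-furyl member to the left: `F[C:5]([CH:4]=[CH2:3])=[CH2:7].c1cc(C[CH:8]=[O:1])co1>>F[C:5]1=[CH:4][CH2:3][O:1][C@@H:8](Cc2ccoc2)[CH2:7]1`. To the right goes the dimethylcarbamoyl member: `F[C:5]([CH:4]=[CH2:3])=[CH2:7].CN(C)C(=O)C[CH:8]=[O:1]>>CN(C)C(=O)C[C@H:8]1[CH2:7][C:5](F)=[CH:4][CH2:3][O:1]1`. Both start from the same diene, `[CH2:3]=[CH:4][C:5](=[CH2:7])F`, with fluorine on C5, the atom between C4 and C7. Each aldehyde brings its carbonyl, C8 and O1, and a methylene on C8. Reading across the arrow, C7-C8 forms and C3-O1 forms, closing a product ring of six atoms. C8-O1 drops to a single bond, as do C7-C5 and C4-C3, and C5-C4 rises to a double bond. The one change stands on that methylene: a 3-furyl ring in one member, a dimethylcarbamoyl group in the other. Neither group sits on a reacting atom; each is one atom removed from C8, where a new bond forms.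

The forecaster reasoned that the carbonyl would be the electron-poor partner, with the barrier falling as the aldehyde became a better acceptor. It thought the furan ring would do nothing special for the carbonyl carbon through the saturated carbon. It reasoned that the dimethylamide carbonyl would pull electron density through the methylene and make the aldehyde carbon somewhat more electrophilic. The forecaster expected the saturated spacer to weaken that effect. The forecaster concluded that the dimethylcarbamoyl member would have the lower barrier and would sit below the other by a narrow gap.

Here the level is ωB97M-V/def2-TZVP//B3LYP-D3(BJ)/def2-SVP in the gas phase, energies are told in electronic energy and a barrier is measured from the separated molecules, save where something else is named. The members are compared by their exo transition states, and the endo ones are left out. On the order of the two barriers, the blind forecast that the dimethylcarbamoyl member would have the lower barrier does not hold: the barrier in electronic energy above the separated molecules at ωB97M-V/def2-TZVP//B3LYP-D3(BJ)/def2-SVP in the gas phase for the 3-furyl member, 23.8 kcal/mol, is lower than that for the dimethylcarbamoyl member, 25.4 kcal/mol. The blind forecast of 1.5 kcal/mol for the gap by which the dimethylcarbamoyl member would lie below the other, both barriers taken in electronic energy above the separated molecules at ωB97M-V/def2-TZVP//B3LYP-D3(BJ)/def2-SVP in the gas phase, came out 3.1 kcal/mol too large. Seen from the 3-furyl side, the barrier in electronic energy above the separated molecules at ωB97M-V/def2-TZVP//B3LYP-D3(BJ)/def2-SVP in the gas phase of the 3-furyl member lies 1.6 kcal/mol below that of the dimethylcarbamoyl member.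

Now we turn to each transition state. The charges are IAO charges and the bond orders are of Wiberg's kind, in the IAO basis, at B3LYP-D3(BJ)/def2-SVP. The methylene bearing the varied group stands on C8. Our next question is C7-C8, and then C3-O1. Setting the two members side by side, the two members are about the same in the C7-C8 distance, the C3-O1 distance, the charge on C7, the charge on C3, the charge on C8 and the charge on O1, all at the transition state. Inside each member we compare the two new bonds. C7-C8 is further along than C3-O1 at the transition state of the dimethylcarbamoyl member, and C7-C8 is further along than C3-O1 at the transition state of the 3-furyl member. Where do the saddle points sit on the path? The transition state is central in both members.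

Then come the ends of the path. Here we write down a reaction energy for the 3-furyl member of -27.9 kcal/mol in electronic energy between the separate, relaxed molecules of the two sides at ωB97M-V/def2-TZVP//B3LYP-D3(BJ)/def2-SVP in the gas phase. Beside it stands a reaction energy for the dimethylcarbamoyl member of -28.9 kcal/mol in electronic energy between the separate, relaxed molecules of the two sides at ωB97M-V/def2-TZVP//B3LYP-D3(BJ)/def2-SVP in the gas phase. To close, the barrier in electronic energy above the separated molecules at B3LYP-D3(BJ)/def2-SVP in the gas phase for the dimethylcarbamoyl member, 20.1 kcal/mol, is higher than that for the 3-furyl member, 18.7 kcal/mol.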